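Both paths start from one molecule, `C1CC1/[CH:5]=[CH:6]/[O:7][CH2:4][CH:8]=[CH2:1]`. Read along its chain: the three-membered ring stands on C5, C5 and C6 share a double bond, C6 is joined to O7, O7 to C4, C4 to C8, and C8 shares another double bond with C1. O7 is the link between the two carbon arms, and C5 and C1 stand at the far ends of those arms.

The drawings of the change say which bonds are involved. On the chair path it is `C1CC1/[CH:5]=[CH:6]/[O:7][CH2:4][CH:8]=[CH2:1]>>C1CC1[C@H:5]([CH2:1][CH:8]=[CH2:4])[CH:6]=[O:7]`, and on the boat path it is `C1CC1/[CH:5]=[CH:6]/[O:7][CH2:4][CH:8]=[CH2:1]>>C1CC1[C@@H:5]([CH2:1][CH:8]=[CH2:4])[CH:6]=[O:7]`. C5-C1 forms, and it is the one new bond. O7-C4 breaks, and it is the one bond lost. C6-O7 rises to a double bond, which gives the aldehyde group of the product. C4-C8 rises to a double bond as well, and C4 becomes a methylene end. C5-C6 drops to a single bond, and so does C8-C1. The three-membered ring stands on C5 on both sides of the arrow and is absent from this list.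

The bonds, then, are the same on both paths, and the paths go by name. At each transition state the reacting atoms form a ring of six atoms: C5, C6, O7, C4, C8 and C1, closing through the new bond. On one path that ring is a chair, on the other a boat. In the reactant C5 has three neighbours. In the product it carries four different groups: a hydrogen, the three-membered ring, C6 and C1. The two products are drawn with opposite configurations at that atom: `C=CC[C@H](C=O)C1CC1` on the chair path and `C=CC[C@@H](C=O)C1CC1` on the boat path. These are mirror images, and the hand drawn is arbitrary: the reactant is achiral, so each path gives both.

By bond order is meant the Wiberg bond order in the IAO basis, at B3LYP-D3(BJ)/def2-SVP. Three questions are open. How far have the bonds moved at each transition state? How high is each barrier? And what sets the two transition states apart?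

Take the chair path. The breaking bond and the forming bond are the two to watch. The calculation finds that O7-C4 has made 55% of its change in bond order at the chair transition state. Which of the two bonds has come further there? At the chair transition state, O7-C4 is further along than C5-C1.

Now the boat path, with the same two bonds in view. In the optimised structure, O7-C4 has made 61% of its change in bond order at the boat transition state. And what of the new bond, C5-C1? At the boat transition state, C5-C1 is less advanced than O7-C4. Where do the two saddle points stand along their paths? The transition state is central in both paths.

With the bonds followed, the energies come next. What follows is electronic energy at ωB97M-V/def2-TZVP on geometries from B3LYP-D3(BJ)/def2-SVP in the gas phase wherever nothing else is named, with each barrier counted from the reactant at its lowest located minimum. How high is each barrier? From the boat path to the chair path the barrier in electronic energy above the reactant at its lowest located minimum at ωB97M-V/def2-TZVP//B3LYP-D3(BJ)/def2-SVP in the gas phase goes down by 5.2 kcal/mol, from 36.5 kcal/mol to 31.3 kcal/mol. Which path carries the verdict? The chair path is favoured over the boat path, of the paths computed.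

What sets the two transition states apart? They can be set side by side, beginning with what they share: the two paths are about the same in the mean share of their change in bond order that the two forming and breaking bonds have made and the share of its change in bond order that C5-C1 has made, all at the transition state. Now the synchronicity of each. The synchronicity at the boat transition state, 0.60, is smaller than that at the chair transition state, 0.70.

What of the two products, drawn with opposite configurations at C5? The reaction energy in electronic energy between the separate, relaxed molecules of the two sides at ωB97M-V/def2-TZVP//B3LYP-D3(BJ)/def2-SVP in the gas phase on the boat path, -17.4 kcal/mol, and that on the chair path, -17.2 kcal/mol, are about the same. The small gap between them can only come from the conformers computed. A second pair of barriers stands beside the first: the barrier in electronic energy above the reactant at its lowest located minimum at B3LYP-D3(BJ)/def2-SVP in the gas phase on the boat path, 29.6 kcal/mol, is higher than that on the chair path, 25.7 kcal/mol.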